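Which bonds between the labelled atoms are made and which are broken in `Cl[C:6]#[N+:3][O-:2].C[C:8](C)=[N:1]C(F)(F)F>>C[C:8]1(C)[O:2][N:3]=[C:6](Cl)[N:1]1C(F)(F)F`? The step drawn here, read from left to right, is a 1,3-dipolar cycloaddition of a nitrile oxide to an imine. C6-N1 and O2-C8 are the two bonds that form, and both are new on the product side. What is broken is one bond each of two multiple bonds. C6-N3, a triple bond in the nitrile oxide `[O-:2][N+:3]#[C:6]Cl`, drops to a double bond, and N1-C8, the double bond of the imine `C[C:8](C)=[N:1]C(F)(F)F`, drops to a single bond. In the nitrile oxide, C6 carries a chlorine atom, N3 bears a formal positive charge, and O2, bonded to N3, bears a formal negative charge. In the imine, C8 carries two methyl groups and N1 carries a trifluoromethyl group. The nitrile oxide supplies three ring atoms, C6, N3 and O2, and the imine supplies two, N1 and C8. The product `C[C:8]1(C)[O:2][N:3]=[C:6](Cl)[N:1]1C(F)(F)F` is a neutral five-membered ring, read round as C8, O2, N3, C6 and N1, with three heteroatoms and no formal charges. In it, C8 is bonded to two heteroatoms, O2 and N1, and C6 is bonded to three, N1, N3 and chlorine. Reaction energies are differences between the separate, relaxed molecules of the two sides; the comparison is of electronic energies in the gas phase; the geometries come from B3LYP-D3(BJ)/def2-SVP and stay the same at both levels. For this step the calculation gives a reaction energy of -46.4 kcal/mol at B3LYP-D3(BJ)/def2-SVP and of -39.6 kcal/mol at B3LYP-D3(BJ)/def2-TZVP: the reaction energy shifts by +6.8 kcal/mol. For this class (74 counted steps), the shift has a median of +5.4 kcal/mol, eight of ten from +4.2 kcal/mol to +6.8 kcal/mol; this step, one of those counted, lies at the upper end of that span. With a further step of this class in hand, the reaction energy at B3LYP-D3(BJ)/def2-TZVP is estimated as the one at B3LYP-D3(BJ)/def2-SVP plus 5.4 kcal/mol, usually to within 1.4 kcal/mol, that span's farthest reach from its median; that margin is on the change of level alone. On this step: -46.4 kcal/mol plus 5.4 kcal/mol gives -41.0 kcal/mol, against -39.6 kcal/mol at B3LYP-D3(BJ)/def2-TZVP; 1.4 kcal/mol apart, inside the margin.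

How often such an estimate holds was counted on some computed cases of the class; for further cases it may hold less often.

B3LYP-D3(BJ)/def2-TZVP puts this step's reaction energy too high: on the same geometries ωB97M-V/def2-TZVP gives -51.4 kcal/mol.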